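`COC(=O)C[C:1]1=[CH:8][C@@H:7]2O[C@H:5]1[CH:4]=[CH:9]2`

A methylene group carrying the methyl ester stands on C1 of the reactant in the reaction `COC(=O)C[C:1]1=[CH:8][C@@H:7]2O[C@H:5]1[CH:4]=[CH:9]2>>COC(=O)C[c:1]1[cH:8][cH:7]o[cH:5]1.[CH:9]#[CH:4]`. C1 is doubly bonded to C8, and C8 bears one hydrogen. C5 and C7 each bear one hydrogen and are linked through a single oxygen atom. C4 and C9 are doubly bonded to each other, each bears one hydrogen, and neither carries a substituent. The ester group stands one carbon away from the ring, with the methylene group between it and C1.

Which rings does the reactant hold? The carbons C1, C8, C7, C9, C4 and C5 close a ring of six atoms. C1, C8, C7, C5 and the oxygen close a ring of five atoms, and C4, C9, C7, C5 and the oxygen close a second ring of five atoms.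

Which bonds have to break? Read across the arrow, C4 and C9 leave as acetylene, and the two links that tie them to the rest of the reactant are lost: C7-C9 breaks and C5-C4 breaks. No new bond forms in this step. The oxygen stays bonded to C5 and to C7.

What becomes of the bonds that remain? The ring of five atoms that holds C1 and C8 becomes the furan of the product. In that ring C7-C8 rises to a double bond, C1-C5 rises to a double bond, and C8-C1 drops to a single bond. C4-C9 rises to a triple bond in the departing acetylene. The side chain stays untouched, and the ester group ends up attached through its methylene group to the furan carbon that lies between C5 and C8.

How high is the barrier to this cleavage?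

No structure was relaxed in a solvent: each number there rests on single points at the gas-phase geometries and is set against the gas phase; energies are electronic, at B3LYP-D3(BJ)/def2-SVP, the barrier counted from the minimum at the reactant end of the path; 0.5 kcal/mol or less counts as about the same.

The calculation finds a barrier of 36.3 kcal/mol in the gas phase.

In the conductor-like model acetonitrile raises the barrier by 0.3 kcal/mol and toluene raises it by 0.2 kcal/mol: both count as about the same as in the gas phase.

In SMD acetonitrile raises the barrier by 1.2 kcal/mol and toluene raises it by 1.4 kcal/mol.

For toluene SMD leaves the barrier 1.2 kcal/mol above the conductor-like model's, the larger of the two gaps between the models.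

The charges are IAO charges.

The labelled atoms are the carbons C1, C4, C5, C7, C8 and C9 as drawn: at them C7-C9 and C5-C4 break, C7-C8 and C1-C5 rise to double bonds, C4-C9 rises to a triple bond, and C8-C1 drops to a single bond.

At the transition state the labelled atoms bear 0.11 e more charge, signs aside, than at the reactant end of the path.

Of every 100 steps computed alike whose labelled atoms bear over 0.10 e more charge, signs aside, at the transition state, acetonitrile in the conductor-like model lowers the barrier in 64, leaves it about the same in 20 and raises it in 16: this step is one of the 20 with about the same barrier; in SMD acetonitrile raises this step's barrier.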